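`C[C:2](C)=[O+:5][O-:1].CC(C)(C)[OH:4]>>CC(C)(C)[O:4][C:2](C)(C)[O:5][OH:1]`

`C[C:2](C)=[O+:5][O-:1].[OH2:4]>>C[C:2](C)([O:5][OH:1])[OH:4]`

One class holds both reactions shown: taken from left to right as drawn, either one is an addition of the O-H bond of a single water or alcohol molecule across a carbonyl oxide, computed in the gas phase.

One change separates the two reactions: the group on O4. In the tert-butyl member O4 carries a tert-butyl group; in the hydrogen member it carries a plain hydrogen atom, a separate one from H4. Left-hand side, both members: two separate molecules. One of them is the same carbonyl oxide in each case, with two methyl groups on C2, a double bond from C2 to O5, and O1 attached to O5. O5 has a formal plus charge and O1 a formal minus charge. The partner is tert-butyl alcohol for the tert-butyl member and water for the hydrogen member. Right-hand side, both members: one neutral molecule, with C2 carrying the two methyl groups, O4 and O5, and with the oxygen chain from C2 through O5 and O1 ending in H4. Two bonds form, C2-O4 and O1-H4. One breaks, O4-H4. C2-O5 drops to a single bond. The changed group sits directly on O4 on both sides, and O4 is an atom whose bonds change: on the left O4 holds H4, on the right C2.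

One definition serves both members: right-hand side less left-hand side, taken between the separate, relaxed molecules of the two sides; the same structures, optimised at B3LYP-D3(BJ)/def2-SVP, are used for both kinds of energy, and the harmonic frequencies come from that level; a difference of 1.0 kcal/mol or less is too close to call; above that, the lower reaction energy is the more negative or less positive one; neither the level nor the medium changes: each number is a reaction energy at B3LYP-D3(BJ)/def2-SVP in the gas phase; in the free energies the temperature is 298.15 K and each molecule is an ideal gas at 1 atm; two molecules end as one in both reactions: translation and rotation are given up for vibration, a loss of entropy that the free energy counts and the electronic energy does not.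

Taken in electronic energy, the reaction energy is -38.2 kcal/mol in the tert-butyl member's case and -44.1 kcal/mol in the hydrogen member's; the difference comes to 5.9 kcal/mol, and the lower value belongs to the hydrogen member.

The reaction energies in free energy are -21.6 kcal/mol (the tert-butyl member) and -29.1 kcal/mol (the hydrogen member), so that the hydrogen member lies 7.5 kcal/mol lower.

The difference, the hydrogen member's reaction energy less the tert-butyl member's, is what a formal exchange would cost or give: the hydrogen member's reaction forwards together with the tert-butyl member's backwards.

From electronic energy to free energy, +16.6 kcal/mol is the shift of the tert-butyl member's reaction energy and +15.0 kcal/mol that of the hydrogen member's; with its sign, the difference is -5.9 kcal/mol before and -7.5 kcal/mol after the change, 1.6 kcal/mol apart.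

For 132 pairs from 95 reactions of the class, 0.7 kcal/mol is the median size of a difference's change, 15.4 kcal/mol that of a reaction energy's shift; in eight pairs out of ten the change is 1.6 kcal/mol or less; a lower member can be named in electronic energy in 87 pairs: in free energy the same member is lower in 79, the other in 1, and the call is too close in 7; that count includes this pair.

On a further pair from this class, the difference in electronic energy is kept as the estimate in free energy, with 1.6 kcal/mol either way covering eight cases out of ten; the lower member stays the lower in 79 of 87 pairs that can be ranked; for a single reaction energy the median shift is 15.4 kcal/mol, two times the difference's 0.7 kcal/mol or more; agreement between the two settings is counted; the accuracy of the harmonic treatment is a separate matter.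

In this pair the difference changes by 1.6 kcal/mol, within the rule's 1.6 kcal/mol; the hydrogen member stays the lower member, in electronic energy and in free energy.

How often such an estimate holds was counted on some computed cases of the class; for further cases it may hold less often.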